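The drawing is where I start: `[CH2:5]=[S+:2][O-:6].O=[N+]([O-])c1ccc([C:4]#[CH:7])cc1>>O=[N+]([O-])c1ccc([C:4]2=[CH:7][O:6][S:2][CH2:5]2)cc1`. On the left, C5 is a bare methylene end double-bonded to S2, and S2 carries O6 with its negative charge. On the alkyne, C7 carries a single hydrogen, while C4 carries the benzene ring, with a nitro group at the far end of that ring. Two bonds form, C5-C4 and O6-C7, and C5-S2 drops to a single bond. C4-C7 is triple on the left and double on the right. The product holds a ring of five atoms: C4, C7, O6, S2 and C5.

As drawn, from left to right, this step is a 1,3-dipolar cycloaddition of a sulfine (a thiocarbonyl oxide) to an alkyne.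

The forecaster reasoned that the nitro group would make the alkyne electron-poor. It thought that this would narrow the gap between the occupied orbital of the sulfine and the empty orbital of the alkyne. It assumed that distortion of the linear triple bond would still cost energy. The forecaster reasoned that two new bonds would outweigh the loss of the second pi bond of the alkyne and the sulfur-oxygen pi character. It expected the weak sulfur-oxygen single bond in the ring to temper the energy released.

Time to put an energy on the saddle point. What follows is electronic energy at ωB97M-V/def2-TZVP on geometries from B3LYP-D3(BJ)/def2-SVP in the gas phase wherever nothing else is named, with each barrier counted from the separated molecules. The calculation finds a barrier of 23.1 kcal/mol in electronic energy above the separated molecules at ωB97M-V/def2-TZVP//B3LYP-D3(BJ)/def2-SVP in the gas phase. On the height of that climb, the blind forecast of 17.0 kcal/mol for the barrier in electronic energy above the separated molecules at ωB97M-V/def2-TZVP//B3LYP-D3(BJ)/def2-SVP in the gas phase was 6.1 kcal/mol too low.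

Zero-point energy is the first correction, and with it the saddle point stands at a barrier of 24.2 kcal/mol in electronic energy with zero-point energy above the separated molecules at ωB97M-V/def2-TZVP//B3LYP-D3(BJ)/def2-SVP in the gas phase. The enthalpy of activation is the heat taken up at constant pressure in going from the separated molecules to the saddle point. Here going from electronic energy to enthalpy at B3LYP-D3(BJ)/def2-SVP in the gas phase moves the barrier, counted from the separated molecules, by 0.6 kcal/mol, which counts as about the same. The figure itself is a barrier of 23.7 kcal/mol in enthalpy above the separated molecules at ωB97M-V/def2-TZVP//B3LYP-D3(BJ)/def2-SVP in the gas phase.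

Free energy comes next: going from electronic energy to free energy (harmonic, 1 atm) at B3LYP-D3(BJ)/def2-SVP in the gas phase raises the barrier, counted from the separated molecules, by 12.4 kcal/mol. That makes it a barrier of 35.6 kcal/mol in free energy (harmonic, 1 atm) above the separated molecules at ωB97M-V/def2-TZVP//B3LYP-D3(BJ)/def2-SVP in the gas phase. With the low modes handled after Grimme, the calculation reports a barrier of 36.6 kcal/mol in free energy (low modes after Grimme, 1 atm) above the separated molecules at ωB97M-V/def2-TZVP//B3LYP-D3(BJ)/def2-SVP in the gas phase. A change of standard state brings a barrier of 33.7 kcal/mol in free energy (harmonic, 1 M) above the separated molecules at ωB97M-V/def2-TZVP//B3LYP-D3(BJ)/def2-SVP in the gas phase. The same change, applied to the Grimme treatment, brings a barrier of 34.7 kcal/mol in free energy (low modes after Grimme, 1 M) above the separated molecules at ωB97M-V/def2-TZVP//B3LYP-D3(BJ)/def2-SVP in the gas phase.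

The path ends at a reaction energy of -48.0 kcal/mol in electronic energy between the minima at the two ends of the path at ωB97M-V/def2-TZVP//B3LYP-D3(BJ)/def2-SVP in the gas phase. The geometry method has a reaction energy of -59.3 kcal/mol in electronic energy between the minima at the two ends of the path at B3LYP-D3(BJ)/def2-SVP in the gas phase. The step also carries a reaction energy of -52.2 kcal/mol in electronic energy between the separate, relaxed molecules of the two sides at ωB97M-V/def2-TZVP//B3LYP-D3(BJ)/def2-SVP in the gas phase. The blind forecast of -33.0 kcal/mol for the reaction energy in electronic energy between the separate, relaxed molecules of the two sides at ωB97M-V/def2-TZVP//B3LYP-D3(BJ)/def2-SVP in the gas phase was 19.2 kcal/mol too high.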